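How high is the barrier when this ketone takes two hydrogens from the boron-nitrogen adduct, and how far does that figure differ from one setting to the next?

Let us begin with the drawing, `[BH3-:7][NH3+:1].COc1ccccc1[C:5](C(F)F)=[O:4]>>[BH2:7][NH2:1].COc1ccccc1[C@@H:5](C(F)F)[OH:4]`, and look at what sits on the reacting atoms. C5 is the carbonyl carbon of the ketone. It is double-bonded to O4, and its two other neighbours are the carbon of a difluoromethyl group and a carbon of a benzene ring. The ring has six carbon atoms, and a methoxy group stands on the ring carbon next to the one that holds C5. In the other molecule, B7 carries three hydrogens, H7 among them, and a negative formal charge. N1 carries three hydrogens, H1 among them, and a positive formal charge.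

Now compare the two sides of the arrow atom by atom. On the right, H7 has left B7 and stands on C5. H1 has left N1 and stands on O4. The hydrogen from boron goes to carbon and the hydrogen from nitrogen goes to oxygen, so the two new bonds lie at the two ends of the carbonyl group, and the ketone has become an alcohol. C5 now has four different neighbours: O4, the former H7, the difluoromethyl carbon and the ring carbon. It is therefore a stereocentre, and the product is drawn with one configuration there. B7 and N1 keep two hydrogens each, and the boron-nitrogen product as drawn bears no formal charges.

For the height of this step we turn to the calculation.

Each number in a solvent rests on single points at the gas-phase geometries, in electronic energy at B3LYP-D3(BJ)/def2-SVP, and is set against the gas phase; the barrier is counted from the complex of the two partners; up to 0.5 kcal/mol counts as about the same.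

The step in question carries H7 from B7 to C5 and H1 from N1 to O4.

For that step the calculation finds a barrier of 9.7 kcal/mol in the gas phase.

Acetonitrile raises the barrier by 2.5 kcal/mol in the conductor-like model and raises it by 4.1 kcal/mol in SMD.

Toluene raises the barrier by 1.5 kcal/mol in the conductor-like model and raises it by 2.2 kcal/mol in SMD.

In the conductor-like model the barrier comes out 1.0 kcal/mol higher in acetonitrile than in toluene.

Charges are IAO charges.

The named atoms are N1 and B7 of the adduct, C5 and O4 of the carbonyl group, and H7 and H1, the two hydrogens that change partner: H7-C5 and H1-O4 form, H1-N1 and B7-H7 break, and C5-O4 drops to a single bond.

At the transition state the named atoms bear 0.12 e less charge, signs aside, than at the reactant end of the path.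

In every 100 steps computed alike whose named atoms bear over 0.10 e less charge, signs aside, at the transition state, acetonitrile in the conductor-like model lowers the barrier in 31, raises it in 34 and leaves it about the same in 35: this step belongs to the 34 with the higher barrier; in SMD acetonitrile raises this step's barrier.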